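In the reactant `N[C:9](=O)[CH2:4]/[CH:8]=[O+:2]\[NH-:1]` the anionic nitrogen N1 sits on the positively charged oxygen O2, which is doubly bonded to the carbon C8. C8 carries one hydrogen and is joined to the methylene carbon C4, and C4 in turn holds the carbonyl carbon C9 of a primary amide group. In the product `N[C:9](=O)[NH:1][O:2][CH:8]=[CH2:4]` the same carbonyl carbon is attached to N1, so the amide group has moved from carbon to nitrogen. Reading the two drawings side by side gives the bond changes. N1-C9 forms. C9-C4 breaks. C8-C4 rises to a double bond, leaving a terminal vinyl group on oxygen. C8-O2 drops to a single bond, and both formal charges vanish. The chain N1, O2, C8, C4, C9 links the two ends of the migration, and at the saddle point the reacting atoms form a ring of five atoms. The saddle point and the minima on both sides of it were optimised once, and every other level enters as a single point on those geometries. How high is the climb to this saddle point, and how does the number move when the level changes? For all energies that come next, barriers are counted from the minimum at the reactant end of the path; unless something else is named they are given in electronic energy, in the gas phase, at B3LYP-D3(BJ)/def2-SVP. At the geometry's own level the migration has a barrier of 23.7 kcal/mol in electronic energy above the minimum at the reactant end of the path at B3LYP-D3(BJ)/def2-SVP in the gas phase, and across the step stands a reaction energy of -26.1 kcal/mol in electronic energy between the minima at the two ends of the path at B3LYP-D3(BJ)/def2-SVP in the gas phase. What does the second level give on the same set of geometries? The single points yield a barrier of 19.5 kcal/mol in electronic energy above the minimum at the reactant end of the path at M06-2X/def2-TZVP//B3LYP-D3(BJ)/def2-SVP in the gas phase. Going from B3LYP-D3(BJ)/def2-SVP to M06-2X/def2-TZVP//B3LYP-D3(BJ)/def2-SVP, in electronic energy in the gas phase, lowers the barrier, counted from the minimum at the reactant end of the path, by 4.2 kcal/mol. Alongside it comes a reaction energy of -32.7 kcal/mol in electronic energy between the minima at the two ends of the path at M06-2X/def2-TZVP//B3LYP-D3(BJ)/def2-SVP in the gas phase. And the third level? Here the computed values are a barrier of 18.7 kcal/mol in electronic energy above the minimum at the reactant end of the path at ωB97M-V/def2-TZVP//B3LYP-D3(BJ)/def2-SVP in the gas phase and a reaction energy of -31.8 kcal/mol in electronic energy between the minima at the two ends of the path at ωB97M-V/def2-TZVP//B3LYP-D3(BJ)/def2-SVP in the gas phase. Going from B3LYP-D3(BJ)/def2-SVP to ωB97M-V/def2-TZVP//B3LYP-D3(BJ)/def2-SVP, in electronic energy in the gas phase, lowers the barrier, counted from the minimum at the reactant end of the path, by 5.0 kcal/mol.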